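Which bonds have to be made and broken in `[H]/N=C(\C)[C:2](O)([OH:8])[CH:6]=[CH2:9]>>[H]/N=C(C)/[C:2](O)=[CH:6]\[CH2:9][OH:8]`, and how far does the barrier of this step depend on the kind of calculation?

The bond to make is C9-O8 and the bond to break is C2-O8. The bonds that change in this step: a carbon-oxygen bond forms, a carbon-oxygen bond breaks, a carbon-carbon single bond becomes a double bond and a carbon-carbon double bond becomes a single bond; the members of its class, steps that start from one molecule, drawn from two public data sets and recomputed here, share this pattern. Of a structure only the changing bonds, and which of them have an atom in common, decide on membership; 10 non-hydrogen atoms is the largest member's size.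

The reactant is a single open-chain molecule built around C2. This carbon bears two hydroxyl groups, one of them with O8 as its oxygen, and a vinyl group, whose inner carbon is C6 and whose terminal methylene carbon is C9. The fourth neighbour of C2 is the carbon of an imine group, which also carries a methyl group and whose nitrogen carries one hydrogen. O8 leaves C2 with its hydrogen and ends up on C9, the other end of the three-carbon chain made up of C2, C6 and C9. At the saddle point the reacting atoms O8, C2, C6 and C9 form a ring of four atoms. In the same step C9-C6 drops to a single bond and C2-C6 rises to a double bond. What is new in the product is an enol at C2, which keeps one hydroxyl group, and a primary alcohol at C9.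

Both barriers are electronic energies in the gas phase, counted from the minimum at the reactant end of the path, on geometries from B3LYP-D3(BJ)/def2-SVP. Between M06-2X/def2-TZVP and ωB97M-V/def2-TZVP this step's barrier moves by -4.5 kcal/mol: from 70.2 kcal/mol to 65.7 kcal/mol. Over 302 steps of the class, computed alike, that change has a median of -3.6 kcal/mol; its middle eight tenths run from -4.7 kcal/mol to -2.9 kcal/mol: this step lies inside that span. For a next step of this class computed alike, add the class's median to its barrier at M06-2X/def2-TZVP and allow 1.1 kcal/mol either way for the barrier at ωB97M-V/def2-TZVP: eight of ten or more of the counted steps lay inside. With nothing added this step's barriers at M06-2X/def2-TZVP and at ωB97M-V/def2-TZVP lie 4.5 kcal/mol apart; the class's median added gives a sum of 66.6 kcal/mol, 0.9 kcal/mol away: within the allowance. This step is one of the 302 steps counted.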